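Note to self, start from the drawing: an aryl ring carrying a cyano group sits on one reacting carbon, a sulfonyl group joins that carbon to a second reacting carbon, and an alkene stands next to the first of them: `N#Cc1cccc([C@@H:4]2[CH:6]=[CH:2][CH2:9][S:5]2(=O)=O)c1>>N#Cc1cccc(/[CH:4]=[CH:6]\[CH:2]=[CH2:9])c1.O=[S:5]=O`. The step drawn here, read from left to right, is a cheletropic loss of sulfur dioxide from a 3-sulfolene to a diene.

The reactant is a cyclic sulfone with a five-membered ring, its ring atoms running C4, C6, C2, C9, S5. S5 carries two oxo oxygens, and its two ring neighbours are C4 and C9. C4 is the substituted end: it bears one hydrogen and the aryl ring, and it is the one stereocentre as drawn. It is benzylic and allylic. C9 is a plain methylene with two hydrogens, allylic and nothing else. The two sulfur-bound carbons are therefore different. C6 and C2 bear one hydrogen each and share the ring's double bond. The cyano group stands meta to C4 on the aryl ring, away from the reacting atoms, and the aryl ring and cyano group keep all their bonds.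

Two bonds break, C4-S5 and C9-S5, and S5 leaves with both its oxygens as sulfur dioxide. C6-C2 drops to a single bond. C4-C6 rises to a double bond, and C2-C9 rises to a double bond. New in the organic product is the open chain: the ring and the stereocentre are gone, C4 bears the aryl ring and one hydrogen on a double bond with the aryl ring and the C2 branch cis, and C9 is a terminal methylene.

The geometries come from B3LYP-D3(BJ)/def2-SVP; the barriers, electronic energies in the gas phase, count from the reactant at its lowest located minimum. This step's barrier is 20.2 kcal/mol at B3LYP/def2-SVP and 19.4 kcal/mol at B3LYP-D3(BJ)/def2-SVP: it moves by -0.8 kcal/mol. The class's own record, 477 steps computed alike: a median move of 0.0 kcal/mol, eight of ten from -1.0 kcal/mol to +1.1 kcal/mol: this step lies inside that span. Between B3LYP/def2-SVP and B3LYP-D3(BJ)/def2-SVP the class's median move is small, 0.0 kcal/mol: on a next step of this class computed alike it is the allowance that counts: 1.1 kcal/mol around the barrier at B3LYP/def2-SVP with the median added, as in eight of ten or more of these steps. This step's own sum, 20.2 kcal/mol, misses its barrier at B3LYP-D3(BJ)/def2-SVP by 0.8 kcal/mol: within the allowance. This step's barrier is better taken from ωB97M-V/def2-TZVP, which on the same geometries gives 34.5 kcal/mol.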